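Start with what sits at the reacting atoms in `C[C:6]#[N+:2][S-:4].N#CC[N:5]=[CH2:9]>>C[C:6]1=[N:2][S:4][N:5](CC#N)[CH2:9]1`: you find a methyl group on C6 and a cyanomethyl group on N5, the nitrogen that carries the methylene end C9. As drawn, from left to right, this step is a 1,3-dipolar cycloaddition of a nitrile sulfide to an imine. This way round is one of two ways in which these two partners could add; calculation alone does not settle which way such partners take in an experiment. What stands on the left, then? `C[C:6]#[N+:2][S-:4]` is the nitrile sulfide, with C6 triple-bonded to N2, a formal plus charge on N2 and a formal minus charge on S4. `[CH2:9]=[N:5]CC#N` is the imine, with C9 double-bonded to N5. And on the right? `C[C:6]1=[N:2][S:4][N:5](CC#N)[CH2:9]1` is a five-membered ring of two carbons, two nitrogens and one sulfur. Which bonds are new? C6-C9 forms, and S4-N5 forms. What is gone? You lose no atom from either partner: C6-N2 drops to a double bond, and C9-N5 drops to a single bond. The formal charges on N2 and S4 are gone as well.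

Reaction energies are differences between the separate, relaxed molecules of the two sides; electronic energies in the gas phase are used throughout; only the level of the energy changes: the geometries are those of B3LYP-D3(BJ)/def2-SVP. This step's reaction energy reads -32.7 kcal/mol at M06-2X/def2-TZVP and -37.9 kcal/mol at ωB97M-V/def2-TZVP; the shift is -5.2 kcal/mol. For this class (69 counted steps), shifts run from -5.3 kcal/mol to -3.7 kcal/mol in eight cases of ten, with a median of -4.5 kcal/mol; this step is not among those counted; it lies inside that span. For a further step of this class, take 4.5 kcal/mol off the value at M06-2X/def2-TZVP, and the result estimates its reaction energy at ωB97M-V/def2-TZVP, give or take 0.8 kcal/mol, as far as that span reaches from the median; it is the shift's spread that the margin measures: how near either level comes to the true value is another matter. Worked on this step, -32.7 kcal/mol less 4.5 kcal/mol makes -37.2 kcal/mol, where ωB97M-V/def2-TZVP gives -37.9 kcal/mol, a gap of 0.7 kcal/mol, inside the margin.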